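Nothing here is taken on trust, so begin at the reactant end of the path, where every bond is still as drawn. The reaction as drawn is `C=C[C:8](C(=O)OC)=[N+:2]=[N-:4].c1coc([C:9]#[CH:7])n1>>C=C[C@:8]1(C(=O)OC)[N:2]=[N:4][C:9](c2ncco2)=[CH:7]1`.

As drawn, from left to right, this step is a 1,3-dipolar cycloaddition of a diazo compound to an alkyne.

Check the labels before anything else. In `C=C[C:8](C(=O)OC)=[N+:2]=[N-:4]`, C8 carries a vinyl group and the ester group and is double-bonded to N2, which bears the formal positive charge; N2 is double-bonded to N4, the terminal nitrogen, which bears the formal negative charge. In `c1coc([C:9]#[CH:7])n1`, C9 and C7 share the triple bond: C7 is the terminal carbon with its hydrogen, and C9 is joined to the ring that holds oxygen and nitrogen, at the ring carbon between those two atoms. On the product side, C8 is joined to N2 and C7, and C9 to N4 and C7, so the ring C8, N2, N4, C9, C7 closes, a ring of five atoms as drawn. Two bonds form: C8-C7 and N4-C9. C8-N2 drops to a single bond. C7-C9 is drawn triple on the left and double on the right, and N2-N4 is drawn double on both sides. So the atoms to watch are C8 and C7 on one side, N4 and C9 on the other.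

Any number needs its terms made plain. Here the level is B3LYP-D3(BJ)/def2-SVP in the gas phase, energies are told in electronic energy and a barrier is measured from the complex of the two partners, save where something else is named; the bond orders are of Wiberg's kind, in the IAO basis.

How far apart do C8 and C7 stand, and N4 and C9, at a point near the start of the stretch, and what is the energy there? The point at 2% of the stretch of the path in which the bonds change has an electronic energy at B3LYP-D3(BJ)/def2-SVP in the gas phase of 15.2 kcal/mol above the complex of the two partners, with 2.56 Å for C8-C7 (bond order 0.06), 2.60 Å for N4-C9 (0.05).

Where does the transition state lie along that stretch? 35% of the stretch of the path in which the bonds change lies before the transition state.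

How high is that saddle point? The climb comes out as a 23.6 kcal/mol barrier at B3LYP-D3(BJ)/def2-SVP in the gas phase, in electronic energy, above the complex of the two partners, and beside it stands a 24.7 kcal/mol barrier at ωB97M-V/def2-TZVP//B3LYP-D3(BJ)/def2-SVP in the gas phase, in electronic energy, above the complex of the two partners.

Early or late, and by which measure? Early or late is judged here by the bond orders: on average the two forming bonds have come 29% of their way at the transition state (early under 40%, late over 60%), which makes it early; the place on the way, in per cent of the stretch, is a second measure.

Along the path the bonds change in one stage.

How long are C8-C7 and N4-C9 at the far side of the stretch, and what are their bond orders there? The point at 97% of the stretch of the path in which the bonds change has an electronic energy at B3LYP-D3(BJ)/def2-SVP in the gas phase of 19.6 kcal/mol below the complex of the two partners, with 1.56 Å for C8-C7 (bond order 0.95), 1.57 Å for N4-C9 (0.97).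

From the point at 97% of that stretch the energy has 12.0 kcal/mol yet to fall to the minimum at the product end of the path. The step has a -31.6 kcal/mol reaction energy at B3LYP-D3(BJ)/def2-SVP in the gas phase, in electronic energy, between the minima at the two ends of the path.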